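We begin with what the forecaster could see: the structures, the bonds that change, the level, the medium and the question. It saw no number of the calculation. Written out, the step is `c1(ccccc1)[C@@H:1](c1c(nc2c(cc(C#C)cc2)c1)OC)[C@@:9](CCN(C)C)(c1cccc2c1cccc2)[O:5][C:3](C)=[O:2]>>O(C)c1c(cc2c(ccc(c2)C#C)n1)/[C:1](=[C:9](\CCN(C)C)c1cccc2c1cccc2)c1ccccc1.[OH:2][C:3](C)=[O:5]`. As drawn, the step is a loss of acetic acid from an acetate.

Let us read the drawing. C1 carries H1, a phenyl ring and the quinoline ring. C9 carries O5 of the acetate, a naphthyl ring and a dimethylaminoethyl chain. O2-H1 forms, while C9-O5 and C1-H1 break. C3-O2 becomes a single bond, O5-C3 turns into a double bond, and C1-C9 turns into a double bond.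

The forecaster pictured O2 reaching back through a cyclic arrangement to H1. The forecaster argued that the ring must carry any separation of charge in the gas phase. The forecaster reasoned that C9 would develop cationic character, since a tertiary centre carrying a naphthyl group could delocalise positive charge. H1 was thought to be relatively acidic between the phenyl ring and the electron-poor quinoline ring. The forecaster thought that this acidity should help the proton move fairly early.

For the barrier, the forecaster reasoned that a tertiary acetate should need less than a simple primary one. It reasoned that benzylic stabilisation should take off more. It thought that the tetrasubstituted alkene could not conjugate fully. The forecaster concluded on one figure from these steps.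

The forecaster pictured C9-O5 as greatly stretched at the saddle point, with ion-pair-like character. It expected O2-H1 to be partly formed, with H1 near the middle and somewhat closer to O2.

Now the calculation. Counting starts at the starting minimum, in gas-phase electronic energy. The source of both energies and geometries is OrbMol v2 (a neural network potential). The potential imitates ωB97M-V with def2-TZVPD. A small network trained on like steps at the potential's target DFT level corrected each electronic energy. For the climb itself, the calculation finds a 32.9 kcal/mol barrier, and the blind forecast of 32.0 kcal/mol for the barrier turned out 0.9 kcal/mol too low. On the product side we write down an energy of reaction of -16.2 kcal/mol, from one end of the path to the other, the products lying together as one complex. One starting conformer lies behind the barrier.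

Next we look at the saddle point, bond by bond. We begin at C9 with C9-O5 measuring 1.48 Å at the path's start. Beside it we write C9-O5 measuring 2.21 Å in the transition structure, and the forecast of 2.30 Å for C9-O5 was 0.09 Å too long. Wiberg bond orders come from GFN2-xTB. For this same bond we note a C9-O5 bond order of 0.21 in the transition state.

The carbon end of the proton transfer comes next. At C1 we write C1-H1 measuring 1.09 Å at the reactant end beside C1-H1 of length 1.24 Å at the saddle point. We add a C1-H1 bond order of 0.54. The acetate carbon carries a C3-O2 bond order of 1.41 and an O5-C3 bond order of 1.51. Between the two carbons of the new double bond we find a C1-C9 bond order of 1.25.

Now the oxygen end. The product side has O2-H1 measuring 0.98 Å at the end of the path. On the board we add an O2-H1 bond order of 0.26 at the transition state. That leaves O2-H1 measuring 1.44 Å at the saddle point, and the forecast of 1.30 Å for O2-H1 proved 0.14 Å too short. H1 is still closer to C1 there, so the guess that it would lie somewhat closer to O2 did not hold. Electronic energies contain no zero-point energy, while a hydrogen moves in this step. Not drawn is a hydrogen bond at the end, from the former H1 to a bridging oxygen.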